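Read from the structures as drawn, the ring of `O=c1[cH:2][cH:7][cH:9][cH:1]o1` offers two reacting carbons: C1 stands next to the ring oxygen, and C2 stands next to the carbonyl carbon of the lactone. C7 and C9 lie between them, with C7 on C2 and C9 on C1. In `[CH2:3]=[C:4](C)NC(C)=O` the reacting atoms are the two alkene carbons: C3 is a methylene end, and C4 carries a methyl group and the nitrogen of an acetamido group. The step as drawn is `O=c1o[cH:1][cH:9][cH:7][cH:2]1.CC(=O)N[C:4](C)=[CH2:3]>>CC(=O)N[C@@:4]1(C)[C@@H:2]2C(=O)O[C@@H:1]([CH:9]=[CH:7]2)[CH2:3]1`. As drawn, from left to right, this step is a Diels-Alder reaction of a 2-pyrone with an alkene. Two bonds form, C1-C3 and C2-C4. In `CC(=O)N[C@:4]1(C)[CH2:3][C@@H:1]2[CH:9]=[CH:7][C@H:2]1C(=O)O2` C7-C9 is drawn as a double bond and C4-C3 as a single bond.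

From these structures the forecaster reasoned that the lone pair of the amide nitrogen would push electron density onto C3. The forecaster judged that the lactone carbonyl would make C1 the most electrophilic carbon of the ring. The C1-C3 bond should therefore change first, and C2-C4 should trail it. The forecaster argued that charge building up on the two fragments would separate the two bond formations in time. The path should then run in two stages, with C2-C4 closing on the way down. The forecaster expected a central transition state. The barrier should reflect two opposing matters: a favourable pairing of the partners, and the ring conjugation that the pyrone would have to give up.

For the calculation that now comes in, energies are given in electronic energy at B3LYP-D3(BJ)/def2-SVP in the gas phase, unless something else is named, and a barrier is counted from the complex of the two partners. Bond orders are Wiberg bond orders in the IAO basis.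

The bonds to watch are C1-C3 and C2-C4. At 1% of the stretch of the path in which the bonds change the electronic energy at B3LYP-D3(BJ)/def2-SVP in the gas phase is 12.5 kcal/mol above the complex of the two partners, with C2-C4 at 3.10 Å (bond order 0.02), C1-C3 at 2.47 Å (0.08).

Where does the transition state lie? The transition state lies at 33% of the stretch of the path in which the bonds change. The blind forecast that the transition state would be central does not hold: the two forming bonds have made 38% of their change in bond order at the transition state, on average: by that measure (under 40% early, over 60% late) it is early; where it lies on the way, in per cent of the stretch, is another measure. At the transition state, C2-C4 is less advanced than C1-C3.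

Do C1-C3 and C2-C4 change in one movement or one after the other? The blind forecast that C1-C3 would change before C2-C4 along the path holds: along the path C1-C3 changes before C2-C4. Bond by bond, C1-C3 reaches half of its change at 29% of the stretch of the path in which the bonds change, and C2-C4 reaches half of its change at 68% of that stretch. The shape of the whole path comes next. The blind forecast that the path would run in two stages does not hold: the path runs in one stage.

How high is the climb to the transition state? The calculation finds a barrier of 30.6 kcal/mol in electronic energy above the complex of the two partners at ωB97M-V/def2-TZVP//B3LYP-D3(BJ)/def2-SVP in the gas phase. Beside it stands a barrier of 26.2 kcal/mol in electronic energy above the complex of the two partners at B3LYP-D3(BJ)/def2-SVP in the gas phase. The blind forecast of 19.0 kcal/mol for the barrier in electronic energy above the complex of the two partners at B3LYP-D3(BJ)/def2-SVP in the gas phase was 7.2 kcal/mol too low.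

The bond to look at now is C2-C4. At 98% of the stretch of the path in which the bonds change the electronic energy at B3LYP-D3(BJ)/def2-SVP in the gas phase is 0.5 kcal/mol above the complex of the two partners, with C2-C4 at 1.78 Å (bond order 0.82), C1-C3 at 1.54 Å (0.97). The point at 98% of that stretch is not the path's end: its energy stands 8.5 kcal/mol above the minimum at the product end of the path. The step has a reaction energy of -8.0 kcal/mol in electronic energy between the minima at the two ends of the path at B3LYP-D3(BJ)/def2-SVP in the gas phase. On the same geometries the more reliable ωB97M-V/def2-TZVP gives this step a reaction energy of -16.0 kcal/mol.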